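`CN1[CH2:8][CH:7]=[C:6](c2cccc(F)c2)[CH2:1]1`

Groups at the reacting atoms: the ring nitrogen, which carries a methyl group, sits next to both C8 and C1, and C6, the neighbour of C1, carries a phenyl ring with a fluorine meta to its point of attachment, as drawn in `CN1[CH2:8][CH:7]=[C:6](c2cccc(F)c2)[CH2:1]1>>Cn1[cH:8][cH:7][c:6](-c2cccc(F)c2)[cH:1]1.[H][H]`. The step drawn here, read from left to right, is a loss of dihydrogen from a five-membered ring (a 1,4-elimination across the ring).

Going round the ring of the reactant `CN1[CH2:8][CH:7]=[C:6](c2cccc(F)c2)[CH2:1]1`: the nitrogen, C8, C7, C6, C1, and back to the nitrogen. C8 is a methylene carbon with two hydrogens, H8 and an unlabelled one. C1 is a methylene carbon as well, with H1 and an unlabelled one. The ring's one double bond, C7-C6, lies between these two carbons. C7 carries a single hydrogen, and C6 carries the fluorophenyl group and no hydrogen. C8 and C1 are not bonded to each other; each has the nitrogen as a ring neighbour, and the other ring neighbour is C7 for C8 and C6 for C1.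

Two bonds break, H8-C8 and C1-H1. One bond forms, H8-H1, and that gives the second product, `[H][H]`. The unnamed hydrogens on C8 and C1 stay on their carbons, and so does the hydrogen on C7. The methyl group and the fluorophenyl group keep their places, and the ring keeps all its atoms. What is new lies in the ring of the pyrrole `Cn1[cH:8][cH:7][c:6](-c2cccc(F)c2)[cH:1]1`: C8-C7 rises to a double bond, C6-C1 rises to a double bond, C7-C6 drops to a single bond, and C8 and C1 now bear one hydrogen each.

In this class one molecule passes through the saddle point; level, geometries and harmonic frequencies: B3LYP-D3(BJ)/def2-SVP, gas phase; both barriers count from the reactant at its lowest located minimum. Vibrations keep half a quantum each even at absolute zero: the zero-point energy; its change on the way to the saddle point goes into the barrier. In electronic energy 45.7 kcal/mol, with zero-point energy 41.1 kcal/mol: this reaction's correction comes to -4.6 kcal/mol. 159 reactions of the class are counted: their median correction is -4.6 kcal/mol, and four of five run from -5.1 kcal/mol to -4.5 kcal/mol. A margin of 0.5 kcal/mol around the electronic barrier less 4.6 kcal/mol took in at least four in five of these reactions: keep it for a further reaction. 45.7 kcal/mol less 4.6 kcal/mol leaves 41.1 kcal/mol; computed: 41.1 kcal/mol; the gap, 0.0 kcal/mol, lies inside the margin.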